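`[CoH:5]<-1(<-[CH2:2]=[CH:4]1CN1C(N/C(=C\c2ccccn2)C1=O)=S)(<-[P:3](C)(c1ccccc1)C)(<-[C-]#[O+])<-[C-]#[O+]`

My organic partner is a thiohydantoin ring with a pyridylmethylidene group on one carbon and an allyl arm on the nitrogen between the thione and the carbonyl, and the alkene of that arm, C2-C4, sits side-on on Co5. I write the step down first: `[CoH:5]<-1(<-[CH2:2]=[CH:4]1CN1C(N/C(=C\c2ccccn2)C1=O)=S)(<-[P:3](C)(c1ccccc1)C)(<-[C-]#[O+])<-[C-]#[O+]>>[Co:5](<-[C-]#[O+])([CH2:2][CH2:4]CN1C(=O)/C(NC1=S)=C/c1ncccc1)(<-[C-]#[O+])<-[P:3](c1ccccc1)(C)C`. The step is a hydride shift from cobalt to the inner carbon of a bound alkene. I turn to the metal next, which carries H5 and the alkene. The ligands on Co5 at the start include dimethylphenylphosphine and two carbon monoxide ligands. Behind geometries and energies stands a neural network potential named OrbMol v2; OrbMol v2 imitates ωB97M-V/def2-TZVPD, and a small network trained at that level on like steps corrected both geometries and energies. At the end C4 bears the former H5, and C2 stays on Co5 as a metal alkyl. C4-H5 forms, and Co5-H5 and Co5-C4 pass into an agostic contact. The thiohydantoin ring, its thione and its pyridine stay as drawn on both sides.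

The drawing leaves me some questions. How does the alkene stand against the hydride at the start? The alkene starts turned across the bond from Co5 to H5 and must line up on the way. Where does the phosphine go? At the start P3 stands opposite H5 on Co5, and at the end it stands beside H5. What holds the moving hydrogen at the end? At the end H5 and C4 are held by Co5 in an agostic contact, which the drawing does not show. Which spin state do I take? All three points were calculated with paired spins, as a singlet. Do other arrangements around cobalt enter the picture? Forms with the ligands rearranged were not computed. Does another site on the organic partner compete? No other reactive group of the molecule was tried.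

Now I walk through the shape. I follow the moving atom first. Co5-H5 is 1.46 Å in the reactant form, 1.50 Å at the saddle point and 1.79 Å in the product form. At the saddle point C4-H5 is 1.62 Å, in the product form 1.16 Å. At the transition state Co5-C4 comes to 2.13 Å; it is 2.08 Å in the reactant form and 2.23 Å in the product form. The alkene carbons and their hold come next. In the reactant form C4-C2 is 1.40 Å, at the saddle point 1.41 Å, in the product form 1.50 Å. At the saddle point Co5-C2 is 2.05 Å, in the product form 1.95 Å. The phosphine gets its turn. At the transition state Co5-P3 stands at 2.16 Å; it is 2.26 Å in the reactant form and 2.21 Å in the product form. Angles finish my picture of the saddle. The angle Co5-H5-C4 is 86° at the saddle point. The angle C2-Co5-H5 measures 88° in the transition state.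

Now I take the energies. Gas-phase electronic energy is meant, measured from the starting minimum. The path crosses a saddle point 5.3 kcal/mol above the start. The barrier rests on a single initial conformer. The step ends 4.7 kcal/mol below its start. That leaves a barrier of 10.0 kcal/mol for the way back. Zero-point energy is missing from the electronic energies, while a hydrogen moves in this step. Only this one step of the cycle was computed. Which carbon ends on cobalt was set by the drawing and not found by the calculation.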